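`COCc1ccc([C:5]#[N+:3][S-:4])cc1.Br[C:1]#[CH:2]>>COCc1ccc(-[c:5]2[n:3][s:4][c:1](Br)[cH:2]2)cc1`

`CCC(=O)c1ccc([C:5]#[N+:3][S-:4])cc1.Br[C:1]#[CH:2]>>CCC(=O)c1ccc(-[c:5]2[n:3][s:4][c:1](Br)[cH:2]2)cc1`

The pair shown is made of two reactions of a single class: each time, from left to right as drawn, a 1,3-dipolar cycloaddition of a nitrile sulfide to an alkyne.

The methoxymethyl member and the propanoyl member share one partner on the left-hand side, bromoethyne, in which C1 carries the bromine, C2 carries the hydrogen, and C2-C1 is drawn as a triple bond. The other molecule on the left-hand side of each member is a nitrile sulfide: C5 is triple-bonded to N3, N3 is bonded to S4, and C5 carries a six-membered carbon ring. N3 bears a positive formal charge and S4 a negative one. The right-hand side of each member is a single molecule with a five-membered ring made up of C5, N3, S4, C1 and C2. Two bonds are new: C5-C2 forms and S4-C1 forms. No bond breaks as drawn. C5-N3 and C2-C1, drawn triple on the left-hand side, are ring bonds on the right-hand side, and the two formal charges are gone. The one changed group stands on the six-membered carbon ring, at the ring carbon opposite the one bonded to C5. In the methoxymethyl member it is a methoxymethyl group, whose methylene carbon is bonded to the ring and to an oxygen bearing a methyl group. In the propanoyl member it is a propanoyl group, whose carbonyl carbon is bonded to the ring and to an ethyl group. On both sides of each reaction, this group stands further off: it is neither on nor next to an atom whose bonds change, and four ring carbons separate it from C5.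

The four reaction energies are electronic energies, computed at B3LYP-D3(BJ)/def2-SVP; for both members the reaction energy is taken between the separate, relaxed molecules of the two sides, right-hand side less left-hand side; which member has the lower, that is the more negative, reaction energy is said only for differences above 1.0 kcal/mol; the same structures, those optimised in the gas phase, are used in both media.

In the gas phase the methoxymethyl member shows a reaction energy of -83.9 kcal/mol, the propanoyl member one of -84.6 kcal/mol; with a difference of 0.7 kcal/mol no lower member is named.

Taken in a conductor-like polarizable continuum model of acetonitrile, the reaction energy is -80.2 kcal/mol in the methoxymethyl member's case and -81.4 kcal/mol in the propanoyl member's; the difference comes to 1.2 kcal/mol, and the lower value belongs to the propanoyl member.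

Subtracting the methoxymethyl member's reaction energy from the propanoyl member's gives the energy of a formal exchange: the propanoyl member's reaction forwards, the methoxymethyl member's backwards.

The shifts from the gas phase to the conductor-like model of acetonitrile are +3.7 kcal/mol (the methoxymethyl member) and +3.2 kcal/mol (the propanoyl member); the difference reads -0.7 kcal/mol in the gas phase and -1.2 kcal/mol in the conductor-like model of acetonitrile and so changes by 0.5 kcal/mol.

In this class, where 363 pairs of 281 reactions are counted, the median shift of a reaction energy is 3.5 kcal/mol in size, the median change of a difference 0.4 kcal/mol; eight in ten differences change by 1.0 kcal/mol or less; a lower member can be named in the gas phase in 186 pairs: in the conductor-like model of acetonitrile the same member is lower in 168, the other in 6, and the call is too close in 12; this pair is one of the pairs counted for the class.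

If a pair is a new one of this class, the difference in the gas phase serves as the estimate in the conductor-like model of acetonitrile, to within 1.0 kcal/mol eight times out of ten; the lower member stays the lower in 168 of 186 pairs that can be ranked; a difference changes by 0.4 kcal/mol in the median, a reaction energy on its own shifts by 3.5 kcal/mol: at least twice as much; the accuracy of the continuum model is not what these counts test.

In this pair the difference changes by 0.5 kcal/mol, within the rule's 1.0 kcal/mol; the call is too close in the gas phase; in the conductor-like model of acetonitrile the lower reaction energy belongs to the propanoyl member.

How often such an estimate holds was counted on some computed cases of the class; for further cases it may hold less often.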